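The forecaster pictured a four-membered lactone ring falling apart into two unsaturated fragments, and it thought of the step as the addition of ketene to a carbonyl group run backwards.

The ring of `COC(OC)[C@@:3]1(C)[CH2:4][C:6](=O)[O:9]1` is made of C3, C4, C6 and O9. C3 carries a methyl group and a dimethoxymethyl group, and C6 is the carbonyl carbon. Two bonds break, C4-C3 and O9-C6. The fragments are the ketone `COC(OC)[C:3](C)=[O:9]` and ketene `[CH2:4]=[C:6]=O`. C3-O9 rises to a double bond, and C4-C6 rises to a double bond.

The forecaster expected the reversal to be strongly uphill. It reasoned that ketene is costly to form and that this fragment should get no special help. From these costs the forecaster inferred a barrier for the step. The forecaster reasoned that C3 should let go of C4 readily, because the methyl group and the acetal oxygens should ease the new carbonyl at C3, but it was probably mistaken about those oxygens, which lie beyond a saturated carbon and withdraw electrons inductively. The forecaster judged C4-C3 to be the weaker of the two breaking bonds. O9-C6 was expected to stretch only moderately. The forecaster concluded that the transition state should be late, since the products should lie above the reactant.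

Now for the energies: unless something else is named, an energy here is an electronic energy at ωB97M-V/def2-TZVP on geometries from B3LYP-D3(BJ)/def2-SVP in the gas phase, and a barrier is counted from the reactant at its lowest located minimum. The whole change from the ring to ketone and ketene carries a reaction energy of 32.9 kcal/mol in electronic energy between the separate, relaxed molecules of the two sides at ωB97M-V/def2-TZVP//B3LYP-D3(BJ)/def2-SVP in the gas phase. Getting over the top of the path takes a 57.7 kcal/mol barrier in electronic energy above the reactant at its lowest located minimum at ωB97M-V/def2-TZVP//B3LYP-D3(BJ)/def2-SVP in the gas phase. The blind forecast of 50.0 kcal/mol for the barrier in electronic energy above the reactant at its lowest located minimum at ωB97M-V/def2-TZVP//B3LYP-D3(BJ)/def2-SVP in the gas phase lies 7.7 kcal/mol under the calculated value.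

The geometry comes next, starting with the carbon-carbon bond of the ring. The path opens with a C4-C3 distance of 1.54 Å at the reactant end of the path, and the saddle point has a C4-C3 distance of 2.36 Å at the transition state. The forecast of 2.30 Å for C4-C3 is 0.06 Å shorter than the calculated value and counts as a hit.

The carbon-oxygen bond of the ring is the other one to check. Here the path opens with an O9-C6 distance of 1.37 Å at the reactant end of the path, and the saddle point has an O9-C6 distance of 1.67 Å at the transition state. The forecast of 1.85 Å for O9-C6 is 0.18 Å longer than the calculated value.

For the electrons, bond orders are Wiberg bond orders in the IAO basis and charges are IAO charges, at B3LYP-D3(BJ)/def2-SVP. On the carbon side, the path opens with a charge of 0.23 e on C3 at the reactant end of the path and arrives at a charge of 0.36 e on C3 at the transition state. The neighbouring ring carbon goes from a charge of -0.33 e on C4 at the reactant end of the path to a charge of -0.47 e on C4 at the transition state.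

The breaking bonds at the saddle point show a bond order of 0.30 for C4-C3 and a bond order of 0.54 for O9-C6. The other two ring bonds show a bond order of 1.39 for C4-C6 and a bond order of 1.35 for C3-O9. C4-C3 has covered 69% of the way to its product bond order, and O9-C6 has covered 48% of the way to its product bond order. On average the two breaking bonds stand at 59% of their change in bond order, with a synchronicity of 0.82 at the transition state. The path runs in one stage. On where the saddle point sits, the blind forecast that the transition state would be late does not hold: this is a central transition state.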